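Which bonds have to be made and broken in `C/[N:8]=[N+:4](\C)[N-:1]C(=O)C(F)(F)F.CC[C:2]#[CH:6]>>CC[C:2]1=[CH:6][N:1](C(=O)C(F)(F)F)[N:4](C)[N:8]1C`? N8-C2 and N1-C6 are the two new bonds, and each closes on a carbon of the alkyne. No bond breaks. N8-N4 drops to a single bond, and C2-C6, triple in the alkyne, is double in the product. N4-N1 is drawn single on both sides.

What carries the reacting ends on the nitrogen side? In `C/[N:8]=[N+:4](\C)[N-:1]C(=O)C(F)(F)F` three nitrogens stand in a row. N8 bears a methyl group and a double bond to N4. N4 bears the second methyl group and a formal plus charge. N1 bears a formal minus charge and the trifluoroacetyl group, whose carbonyl carbon carries the trifluoromethyl group. The ends of the chain are thus N8 and N1, with N4 in the middle.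

And the other partner? In `[CH:6]#[C:2]CC` the triple bond stands at the end of the chain: C6 carries the hydrogen and C2 carries the ethyl group. The two alkyne carbons are therefore different, and the drawn product settles which end meets which: N8 is joined to C2, the carbon with the ethyl group, and N1 is joined to C6, the carbon with the hydrogen.

What stands at the end of the step? The product `CC[C:2]1=[CH:6][N:1](C(=O)C(F)(F)F)[N:4](C)[N:8]1C` is a ring of five atoms: C2, C6, N1, N4 and N8. Its three nitrogens are linked by single bonds, each nitrogen has three neighbours, and the formal charges of the chain are gone. C2-C6 is the one double bond in the ring. The methyl groups stay on N8 and N4, the trifluoroacetyl group on N1 and the ethyl group on C2.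

What lies between the two ends? At the saddle point the reacting atoms form a ring of five atoms.

How high is that saddle point?

Energies are electronic, at B3LYP-D3(BJ)/def2-SVP; the barrier is counted from the complex of the two partners; each number in a solvent rests on single points at the gas-phase geometries and is set against the gas phase; 0.5 kcal/mol or less counts as about the same. For this step the calculation finds a barrier of 13.3 kcal/mol in the gas phase. Acetonitrile raises the barrier by 1.8 kcal/mol in the conductor-like model and raises it by 1.5 kcal/mol in SMD. Toluene raises the barrier by 0.9 kcal/mol in the conductor-like model and raises it by 0.1 kcal/mol in SMD: the second counts as about the same as in the gas phase. Acetonitrile leaves the barrier 0.9 kcal/mol above where toluene leaves it, both in the conductor-like model.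

By charge is meant the IAO charge. The labelled atoms are N8, N4 and N1 of the nitrogen chain and C2 and C6 of the alkyne, and at them N8-C2 and N1-C6 form, N8-N4 drops to a single bond and C2-C6 goes from triple to double as drawn. Signs aside, the labelled atoms bear 0.31 e less charge at the transition state than at the reactant end of the path. In every 100 steps computed alike whose labelled atoms bear over 0.10 e less charge, signs aside, at the transition state, acetonitrile in the conductor-like model lowers the barrier in 31, raises it in 34 and leaves it about the same in 35: this step belongs to the 34 with the higher barrier; in SMD acetonitrile raises this step's barrier.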